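Which bonds have to be made and broken in `C[C:6](/[CH:5]=[N:7]/c1cccc(C#N)c1)=[N+:9]=[N-:2]>>C[c:6]1[cH:5][n:7](-c2cccc(C#N)c2)[n:2][n:9]1`, and how high is the barrier of that step?

As drawn, from left to right, this step is a ring closure of an alpha-diazoimine to a 1,2,3-triazole.

One bond has to be made, N7-N2, and none has to break. N2 is the terminal nitrogen of the diazo group and N7 is the imine nitrogen. In the reactant these two atoms are joined only through the chain N2, N9, C6, C5, N7. That chain has five atoms, so the new bond closes a five-membered ring.

Three other bonds stay in place and change their order. C5-C6 is a single bond in the reactant, joining the imine carbon to the diazo carbon, and it rises to a double bond when the ring is drawn with alternating bonds. N7-C5 is the imine double bond, and it drops to a single bond, as does the C6-N9 double bond of the diazo group. N9-N2 is drawn as a double bond of the diazo group, with the positive formal charge on N9 and the negative formal charge on N2; in the product it is a bond of the new ring, and it stays double when that ring is drawn with alternating bonds.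

Beyond the reacting atoms, C6 carries a methyl group, C5 carries one hydrogen, and N7 carries a phenyl ring with a cyano group meta to N7. The cyano group and the phenyl ring take no part in the bond changes. In the product both formal charges are gone, three nitrogens stand in a row in the ring, and C6, C5 and N7 keep their substituents, while N2 and N9 bear none.

Gas phase, electronic energies, barriers from the minimum at the reactant end of the path; the geometries come from B3LYP-D3(BJ)/def2-SVP.

-2.3 kcal/mol: by so much this step's barrier moves from M06-2X/def2-TZVP, 11.5 kcal/mol, to ωB97M-V/def2-TZVP, 9.2 kcal/mol.

Eight of ten of the 31 steps of its class computed alike show a move between -2.3 kcal/mol and -2.2 kcal/mol, with a median of -2.2 kcal/mol: this step lies at the lower edge of that span.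

For a next step of this class computed alike: add the class's median to the barrier at M06-2X/def2-TZVP and allow for 0.1 kcal/mol: in eight of ten or more of these steps the sum lay that near the barrier at ωB97M-V/def2-TZVP.

For this step the sum is 9.3 kcal/mol and the barrier at ωB97M-V/def2-TZVP 9.2 kcal/mol: 0.1 kcal/mol apart, within the allowance; with nothing added the two barriers lie 2.3 kcal/mol apart; this step is one of the 31 steps counted.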